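Let us start from what is drawn. The reactant is `CC(=O)C1CC1(C)C#N`, and with labels it reads `CC(=O)C1C[C:5]1(C)[C:3]#[N:6]`. We have a three-membered carbon ring. One ring carbon, C5, carries a methyl group and the cyano group, whose carbon is C3 and whose nitrogen is N6. The neighbouring ring carbon carries an acetyl group, and the remaining ring member is a methylene. C5 has four carbon neighbours and bears no hydrogen.

Now the product, `CC(=O)C1C[C:5]1(C)[N+:6]#[C-:3]`. The ring, the methyl group and the acetyl group stand as they did. The two-atom unit on C5 is turned round: N6 is now the atom attached to C5 and has a formal positive charge, while C3 is terminal and has a formal negative charge. The triple bond between C3 and N6 is drawn on both sides. Two bonds change, then: C5-C3 breaks and C5-N6 forms, in the same step. Nothing else in the molecule is redrawn.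

We locate the saddle point, and the minima on both sides of it, at B3LYP-D3(BJ)/def2-SVP. The other levels we have are single points on those structures. What stays open, with the marker in hand, is this: how high is the barrier for turning the cyano unit round on C5, and by how much does that number differ when we name another level?

Before any energy goes on the board, the convention: energies are given in electronic energy at B3LYP-D3(BJ)/def2-SVP in the gas phase, unless something else is named, and a barrier is counted from the minimum at the reactant end of the path.

We take the shifts one level at a time, beginning with the single points of the Minnesota family. In the calculation, going from B3LYP-D3(BJ)/def2-SVP to M06-2X/def2-TZVP//B3LYP-D3(BJ)/def2-SVP, in electronic energy in the gas phase, lowers the barrier, counted from the minimum at the reactant end of the path, by 3.4 kcal/mol. For the range-separated level on the same structures, going from B3LYP-D3(BJ)/def2-SVP to ωB97M-V/def2-TZVP//B3LYP-D3(BJ)/def2-SVP, in electronic energy in the gas phase, lowers the barrier, counted from the minimum at the reactant end of the path, by 4.5 kcal/mol.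

Now the barriers themselves, in that order of levels, written side by side. Keeping the structures of the saddle point and of the minima on both sides as B3LYP-D3(BJ)/def2-SVP gave them, the barrier in electronic energy above the minimum at the reactant end of the path in the gas phase is 63.4 kcal/mol at B3LYP-D3(BJ)/def2-SVP, 60.0 kcal/mol at M06-2X/def2-TZVP and 58.9 kcal/mol at ωB97M-V/def2-TZVP.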